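Which end of the alkyne goes to carbon, and which to oxygen, when these two molecules close a ring? That is the question for today, and you can set it up from the structures alone.

Look at the first partner, `C/[CH:9]=[N+:6](/C)[O-:3]`. It has a carbon, C9, doubly bonded to a positively charged nitrogen, N6, which in turn bears a negatively charged oxygen, O3. The two ends of that three-atom unit, C9 and O3, are the places where new bonds can be made. Now the second partner, `FC(F)(F)[C:1]#[CH:5]`. Its triple bond joins C1, which bears the trifluoromethyl group, to C5, which bears only a hydrogen. The two ends of the alkyne are different, and here lies the fork.

What does each path do? On the substituted carbon at carbon path, C9-C1 forms and O3-C5 forms, giving `C[C@H:9]1[C:1](C(F)(F)F)=[CH:5][O:3][N:6]1C`. On the substituted carbon at oxygen path, C9-C5 forms and O3-C1 forms, giving `C[C@@H]1C=C(C(F)(F)F)ON1C`. Both products are rings of five atoms holding one carbon-carbon double bond; they differ in where the trifluoromethyl group ends up. You now have three open questions. How long are the new bonds at each saddle point? How far have they come? How high is each barrier?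

Take the substituted carbon at carbon path. The reacting atoms form a ring of five atoms, and the optimised structure has C9-C1 at 2.29 Å and O3-C5 at 2.04 Å at the transition state of the substituted carbon at carbon path. To speak of progress you need a convention: the bond orders are of Wiberg's kind, in the IAO basis, at B3LYP-D3(BJ)/def2-SVP. By that count, C9-C1 stands at 27% of its change in bond order at the transition state of the substituted carbon at carbon path, and O3-C5 stands at 30% of its change in bond order. Does one of the pair run in front of the other? In the calculation, O3-C5 and C9-C1 are about equally far along at the transition state of the substituted carbon at carbon path.

Now turn to the substituted carbon at oxygen path. Again a ring of five atoms, and this saddle point shows C9-C5 at 2.23 Å and O3-C1 at 2.10 Å at the transition state of the substituted carbon at oxygen path. As for the bond orders, C9-C5 stands at 31% of its change in bond order, while O3-C1 stands at 27% of its change in bond order. Where on the way from reactants to products do these two saddle points lie? The computed answer is that the transition state is early in both paths.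

You have the geometry; now you need energies, and with them a convention. Note it once: barriers are counted from the separated molecules; unless something else is named they are given in electronic energy, in the gas phase, at ωB97M-V/def2-TZVP//B3LYP-D3(BJ)/def2-SVP.

How high, then, are the two barriers from the common zero? The calculation finds that from the substituted carbon at carbon path to the substituted carbon at oxygen path the barrier in electronic energy above the separated molecules at ωB97M-V/def2-TZVP//B3LYP-D3(BJ)/def2-SVP in the gas phase goes up by 2.1 kcal/mol, from 7.7 kcal/mol to 9.8 kcal/mol. What follows for the fork? Here the substituted carbon at carbon path is favoured over the substituted carbon at oxygen path, of the paths computed.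

What about the product side? For the two rings, the reaction energy in electronic energy between the separate, relaxed molecules of the two sides at ωB97M-V/def2-TZVP//B3LYP-D3(BJ)/def2-SVP in the gas phase on the substituted carbon at oxygen path, -53.2 kcal/mol, is higher than that on the substituted carbon at carbon path, -56.9 kcal/mol.

One last question: what do you see when the barriers are taken at the level of the geometry itself? There, the barrier in electronic energy above the separated molecules at B3LYP-D3(BJ)/def2-SVP in the gas phase on the substituted carbon at carbon path, 2.3 kcal/mol, is lower than that on the substituted carbon at oxygen path, 5.0 kcal/mol.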